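What sits on the reacting atoms, from the drawing `Clc1ccccc1/[CH:9]=[CH:8]/[CH2:2][O:1][C:6](C(Cl)(Cl)Cl)=[NH:7]>>Clc1ccccc1[C@H:9]([NH:7][C:6](C(Cl)(Cl)Cl)=[O:1])[CH:8]=[CH2:2]`: C9 carries one hydrogen and an aryl ring, a phenyl with chlorine on the ring carbon next to the point of attachment. C8 is an alkene carbon with one hydrogen, joined to C9 by a double bond drawn trans. C2 is a methylene, bound to C8 on one side and to O1 on the other. C6 holds O1, the imine nitrogen N7 with its one hydrogen, and a trichloromethyl group. The reactant is an allylic trichloroacetimidate, and N7, C6, O1, C2, C8 and C9 make up an open chain. The two ends of that chain meet: N7-C9 forms, a new bond between the imine nitrogen and the aryl-bearing carbon, and O1-C2 breaks in the same step, with the six atoms as a ring at the saddle point. C6-O1 rises to a double bond and N7-C6 drops to a single bond. C2-C8 rises to a double bond and C8-C9 drops to a single bond. The product is a trichloroacetamide whose nitrogen N7 sits on C9, now a stereocentre with its hydrogen, the aryl ring and a terminal vinyl group made of C8 and C2.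

The numbers of 39 reactions of our own computing, each, as drawn, a [3,3]-sigmatropic rearrangement of an allylic imidate to an amide (the Overman type), stand together on a card (a summary in numbers, counted over reactions of one class) of this reaction's class; these reactions all start from an allyl trifluoroacetimidate with an (E) aryl or hetaryl group, or a (Z) aryl or hetaryl group on the far end carbon of the allyl part, or an allyl trichloroacetimidate with an (E) aryl or hetaryl group on the far end carbon of the allyl part; of each the card counts the path that passes through a chair-shaped saddle point. Electronic energies throughout, at ωB97M-V/def2-TZVP//B3LYP-D3(BJ)/def2-SVP in the gas phase; barriers are measured from the minimum at the reactant end of the path. On the card the middle eight tenths of the barriers run from 28.1 kcal/mol to 35.8 kcal/mol, around a median of 32.5 kcal/mol. For a member left out, the estimate by the others' median lies 3.2 kcal/mol from its calculated barrier on the mean; it comes within two kcal/mol for 10% of the members. For this reaction the estimate, the median of the other members, is 32.3 kcal/mol. This reaction's barrier from the calculation itself is 34.4 kcal/mol. Of the card's barriers eight in ten fill a range, and this one lies inside it. The estimate came out 2.1 kcal/mol too low, a miss smaller than the card's mean error of 3.2 kcal/mol. At the saddle point, in eight of ten of the card's reactions N7-C9 measures between 2.23 Å and 2.30 Å; the card's estimate is 2.26 Å, the calculated length 2.25 Å; in eight of ten of the card's reactions O1-C2 measures between 2.05 Å and 2.11 Å; the card's estimate is 2.07 Å, the calculated length 2.06 Å.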